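Let us begin with what the board already tells us, and take our time over it. We have `CC/[CH:4]=[N+:9](\C)[CH2-:3]` and `CC(C)[C:8]#[CH:2]`. In the three-atom unit, N9 carries a methyl group and the formal positive charge. C3, with the formal negative charge, is a bare methylene end, and C4 carries an ethyl group and one hydrogen. In the alkyne, C2 is the terminal carbon with its hydrogen, and C8 carries an isopropyl group.

Two carbon-carbon bonds have to form, and there are two ways of pairing the ends. One pairing is drawn as `CC/[CH:4]=[N+:9](\C)[CH2-:3].CC(C)[C:8]#[CH:2]>>CC[C@@H:4]1[N:9](C)[CH2:3][CH:2]=[C:8]1C(C)C`. Here C4-C8 forms and C3-C2 forms, and we arrive at `CC[C@H:4]1[C:8](C(C)C)=[CH:2][CH2:3][N:9]1C`, with the ethyl-bearing C4 bonded directly to the isopropyl-bearing C8. We call this the substituted carbon at substituted carbon path. The other pairing is drawn as `CC/[CH:4]=[N+:9](\C)[CH2-:3].CC(C)[C:8]#[CH:2]>>CC[C@@H:4]1[N:9](C)[CH2:3][C:8](C(C)C)=[CH:2]1`. Here C4-C2 forms and C3-C8 forms, and we arrive at `CC[C@H:4]1[CH:2]=[C:8](C(C)C)[CH2:3][N:9]1C`, with the isopropyl-bearing C8 bonded to the methylene carbon C3. We call this one the substituted carbon at unsubstituted carbon path. Either way a ring of five atoms closes, holding N9, C3, C2, C8 and C4, and C4-N9 drops to a single bond while C2-C8 drops from a triple to a double bond.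

We also have a blind forecast to put up beside this fork. The forecaster reasoned that joining C4 to C8 would force the ethyl group and the isopropyl group into each other at the forming bond. It reasoned that the other pairing would keep the two groups at opposite ends of the new ring. The forecaster thought, probably mistakenly, that the alkyl group would enlarge the frontier lobe on C4 and make it the more nucleophilic end, a role that more likely falls to the unsubstituted C3. It also thought, again probably mistakenly, that the isopropyl group on C8 should push the accepting lobe onto C2, whereas the usual picture leaves that lobe slightly larger on C8. The forecaster reasoned that the best overlap would then pair C4 with C2 and C3 with C8. The forecaster expected that the substituted carbon at unsubstituted carbon path would have the lower barrier.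

Energies are given in electronic energy at ωB97M-V/def2-TZVP//B3LYP-D3(BJ)/def2-SVP in the gas phase and a barrier is counted from the separated molecules, unless something else is named. On the pair of barriers, the blind forecast that the substituted carbon at unsubstituted carbon path would have the lower barrier does not hold: the barrier in electronic energy above the separated molecules at ωB97M-V/def2-TZVP//B3LYP-D3(BJ)/def2-SVP in the gas phase on the substituted carbon at unsubstituted carbon path, -1.6 kcal/mol, and that on the substituted carbon at substituted carbon path, -1.5 kcal/mol, are about the same.

Now we walk each pairing to its saddle point, where the reacting atoms form a ring of five atoms. What do we want to know there? We want the lengths of the two forming bonds, and how far each has come.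

We start with C4 meeting C8. In the optimised structure, C4-C8 at the transition state of the substituted carbon at substituted carbon path, 2.61 Å, is longer than C3-C2, 2.54 Å. For the question of progress, the bond orders are of Wiberg's kind, in the IAO basis, at B3LYP-D3(BJ)/def2-SVP. On that measure, at the transition state of the substituted carbon at substituted carbon path, C3-C2 and C4-C8 are about equally far along.

Now we draw the other pairing, with C4 meeting C2. Here C3-C8 at the transition state of the substituted carbon at unsubstituted carbon path, 2.60 Å, is longer than C4-C2, 2.54 Å, and C4-C2 and C3-C8 are about equally far along at the transition state of the substituted carbon at unsubstituted carbon path.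

Where do the saddle points stand along their paths? The transition state is early in both paths. Setting the two structures side by side, the two paths are about the same in the mean share of their change in bond order that the two forming bonds have made and the synchronicity, all at the transition state.

Back to the energies: the barrier in electronic energy above the separated molecules at ωB97M-V/def2-TZVP//B3LYP-D3(BJ)/def2-SVP in the gas phase of the substituted carbon at substituted carbon path and that of the substituted carbon at unsubstituted carbon path lie 0.1 kcal/mol apart, which counts as about the same. The substituted carbon at unsubstituted carbon path and the substituted carbon at substituted carbon path lie too close to name a winner.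

We move our attention to the two products. For these, the reaction energy in electronic energy between the separate, relaxed molecules of the two sides at ωB97M-V/def2-TZVP//B3LYP-D3(BJ)/def2-SVP in the gas phase on the substituted carbon at unsubstituted carbon path, -92.2 kcal/mol, and that on the substituted carbon at substituted carbon path, -92.6 kcal/mol, are about the same.

Finally, one more pair of barriers goes on the board: the barrier in electronic energy above the separated molecules at B3LYP-D3(BJ)/def2-SVP in the gas phase on the substituted carbon at unsubstituted carbon path, -3.7 kcal/mol, and that on the substituted carbon at substituted carbon path, -3.4 kcal/mol, are about the same.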